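A methyl group and a furan ring are the two substituents on the four-membered ring of the reactant, and the reaction as drawn is `C[C@@H:7]1[C:2](=O)[CH:4]=[C:8]1c1ccco1>>C/[CH:7]=[C:8](\c1ccco1)[CH:4]=[C:2]=O`. As drawn, from left to right, this step is an electrocyclic ring opening of a cyclobutenone to a vinylketene. The ring of the reactant is built from C2, C4, C8 and C7. C2 is the carbonyl carbon, with its oxygen double-bonded outside the ring. C7 is its neighbour on one side, a stereocentre that carries the methyl group and one hydrogen. C4 is its neighbour on the other side and carries one hydrogen. C8 completes the ring between C4 and C7, is double-bonded to C4, and carries the furan ring, attached through the furan carbon next to the furan oxygen. The bond that breaks is C2-C7, the single bond between the carbonyl carbon and the methyl-bearing carbon, and the four-membered ring opens there. C2-C4 rises to a double bond, C8-C7 rises to a double bond, and C4-C8 drops to a single bond. The product is an open chain in which C2 bears two double bonds, one to C4 and one to oxygen, forming the ketene end. On the new double bond at C7 and C8, the methyl group is drawn on the same side as the furan ring. B3LYP-D3(BJ)/def2-SVP for energies, geometries and harmonic frequencies alike, an ideal gas at 298.15 K and 1 atm; in this class one molecule passes through the saddle point, and barriers count from the minimum at the reactant end of the path. A Gibbs free energy of activation adds to the electronic barrier the changes in zero-point energy, thermal enthalpy and, times minus the temperature, entropy. A barrier of 23.0 kcal/mol in free energy stands beside this step's electronic barrier of 25.0 kcal/mol: the correction is -2.0 kcal/mol. The entropy term alone comes to -0.2 kcal/mol: a single molecule keeps its translation and nearly all its rotation on the way to the saddle point. The corrections of 127 counted steps of the class have a median of -1.4 kcal/mol; four fifths lie from -2.0 kcal/mol to -1.0 kcal/mol; the step told here lies at the lower end of that range. A margin of 0.6 kcal/mol around the electronic barrier less 1.4 kcal/mol took in at least four in five of these steps: keep it for a further step. On this step the rule predicts 23.6 kcal/mol, the calculation finds 23.0 kcal/mol, 0.6 kcal/mol away, inside the margin.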